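`CC(C)[C:4]#[N+:7][O-:1].C/[CH:3]=[CH:6]/C(F)(F)F`

Start with the ring of five reacting atoms at the saddle point of this step: O1, N7 and C4 from one partner, C3 and C6 from the other. Where do those atoms come from? Here is the reaction as drawn: `CC(C)[C:4]#[N+:7][O-:1].C/[CH:3]=[CH:6]/C(F)(F)F>>CC(C)[C:4]1=[N:7][O:1][C@H:3](C)[C@H:6]1C(F)(F)F`.

Take the left partner, `CC(C)[C:4]#[N+:7][O-:1]`, a nitrile oxide. Its chain of three atoms runs C4, N7, O1, and you can see that C4 and O1 are the two ends of that chain. C4 carries an isopropyl group and is joined to N7 by a triple bond. N7 bears a formal positive charge, O1 a formal negative charge, and a single bond joins the two. Now the second partner, the alkene `C/[CH:3]=[CH:6]/C(F)(F)F`. Its double bond joins C3, which carries a methyl group, to C6, which carries a trifluoromethyl group, and those two groups stand trans across the double bond.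

What has to happen to turn these two molecules into the product `CC(C)[C:4]1=[N:7][O:1][C@H:3](C)[C@H:6]1C(F)(F)F`? Read the product's ring atom by atom: C4, N7, O1, C3, C6, five atoms, closed back onto C4. Which end meets which? C4 is bonded to C6, and O1 is bonded to C3. So the carbon with the isopropyl group stands next to the carbon with the trifluoromethyl group, and the ring oxygen stands next to the carbon with the methyl group. Two bonds form, C4-C6 and O1-C3. C4-N7 drops to a double bond, and C6-C3 drops to a single bond. The formal charges on N7 and O1 are gone as drawn. All of this is one step, with one saddle point between the two partners and the ring. How high is its barrier?

Energies are electronic, at B3LYP-D3(BJ)/def2-SVP; the barrier is counted from the complex of the two partners; each number in a solvent rests on single points at the gas-phase geometries and is set against the gas phase; 0.5 kcal/mol or less counts as about the same. For this saddle point the calculation gives a barrier of 15.5 kcal/mol in the gas phase. The groups on the ring stay on the atoms that carried them as drawn: isopropyl on C4, methyl on C3, trifluoromethyl on C6. With the conductor-like model, acetonitrile raises the barrier by 0.1 kcal/mol; toluene raises it by 0.1 kcal/mol: both count as about the same as in the gas phase. With SMD, acetonitrile raises the barrier by 0.1 kcal/mol; toluene raises it by 0.5 kcal/mol: both count as about the same as in the gas phase. For each solvent the two continuum models, the conductor-like one and SMD, give barriers within 0.5 kcal/mol of each other. By charge is meant the IAO charge. The labelled atoms are O1, N7 and C4 of the nitrile oxide and C3 and C6 of the alkene: C4-C6 and O1-C3 form, C4-N7 drops to a double bond, and C6-C3 drops to a single bond. At the transition state the labelled atoms bear 0.16 e less charge, signs aside, than at the reactant end of the path. In every 100 steps computed alike whose labelled atoms bear over 0.10 e less charge, signs aside, at the transition state, acetonitrile in the conductor-like model lowers the barrier in 31, raises it in 33 and leaves it about the same in 36: this step belongs to the 36 with about the same barrier; in SMD acetonitrile leaves this step's barrier about the same.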